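`C[C:6]1(C)[C:7](=O)[O:1][C@H:4]1c1cccc(C(F)(F)F)c1`

Two methyl groups on C6, and a hydrogen and a meta-trifluoromethylphenyl group on C4: these are the groups at the reacting atoms of `C[C:6]1(C)[C:7](=O)[O:1][C@H:4]1c1cccc(C(F)(F)F)c1>>C[C:6](C)=[CH:4]c1cccc(C(F)(F)F)c1.O=[C:7]=[O:1]`.

The step drawn here, read from left to right, is a loss of carbon dioxide from a beta-lactone ([2+2] cycloreversion to an alkene).

What does the reactant hold? The lactone `C[C:6]1(C)[C:7](=O)[O:1][C@H:4]1c1cccc(C(F)(F)F)c1` has a four-membered ring made of C6, C7, O1 and C4. C7 is the carbonyl carbon of that ring: it carries an exocyclic oxygen by a double bond and has single bonds to O1 and to C6. O1 is the ring oxygen and stands between C7 and C4.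

What does each ring carbon carry beyond the ring? C6 is a quaternary carbon: its four bonds go to C7, to C4 and to the two methyl groups. C4 is a benzylic carbon and a stereocentre: its four bonds go to O1, to C6, to its hydrogen and to the aryl group. On that aryl group the trifluoromethyl group stands meta to the bond to C4.

Which bonds change? Two bonds of the ring break, C6-C7 and C4-O1, one on each side of the ring. The two remaining ring bonds are the ones that change order: C6-C4 rises to a double bond, and O1-C7 rises to a double bond.

What stands on the right? The ring is gone, and there are two molecules in its place. The alkene `C[C:6](C)=[CH:4]c1cccc(C(F)(F)F)c1` bears the two methyl groups at C6 and the hydrogen and the aryl group at C4. In `O=[C:7]=[O:1]`, C7 bears its two oxygens, O1 among them, each by a double bond.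

In this class one molecule passes through the saddle point; level, geometries and harmonic frequencies: B3LYP-D3(BJ)/def2-SVP; an ideal gas, 298.15 K, 1 atm; barriers count from the reactant at its lowest located minimum.

A Gibbs free energy of activation adds to the electronic barrier the changes in zero-point energy, thermal enthalpy and, times minus the temperature, entropy.

This reaction's barrier: 38.4 kcal/mol in electronic energy, 34.2 kcal/mol in free energy; the correction is -4.2 kcal/mol.

One molecule keeps its translation and nearly all its rotation: the entropy term alone comes to -2.0 kcal/mol.

170 reactions counted for the class: a median correction of -2.9 kcal/mol, four in five between -3.4 kcal/mol and -2.3 kcal/mol; here it lies under that range.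

Taking 2.9 kcal/mol off the electronic barrier of each of these reactions gave the one in free energy to within 0.6 kcal/mol in at least four cases in five: the margin to keep.

For this reaction the median correction gives 35.5 kcal/mol, the computed barrier 34.2 kcal/mol: a gap of 1.3 kcal/mol, outside the margin.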